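The six-membered ring of `CO[c:4]1[n:8][n:5][c:6](OC)[n:11][n:1]1` holds two carbons, C4 and C6, and each carries a methoxy group and stands between two ring nitrogens: N1 and N8 beside C4, N5 and N11 beside C6. The partner `[C-:3]#[N+:7]c1cccnc1` has a pyridine ring on N7, and N7 is joined to the terminal carbon C3, which bears the formal negative charge while N7 bears the positive one. The reaction as drawn is `c1cncc([N+:7]#[C-:3])c1.CO[c:4]1[n:8][n:5][c:6](OC)[n:11][n:1]1>>CO[C@@:4]12/[C:3](=[N:7]\c3cccnc3)[C@@:6](OC)([N:5]=[N:8]1)[N:11]=[N:1]2`. As drawn, from left to right, this step is a [4+1] cycloaddition of an isocyanide to a 1,2,4,5-tetrazine. C3-C4 and C3-C6 are the two new bonds, so C3 comes to bridge the two methoxy-bearing carbons. N1-N11 and N5-N8 gain double-bond character, C3-N7 drops from a triple to a double bond, and C4-N1, C4-N8, N11-C6 and C6-N5 drop to single bonds.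

How high is the barrier to this step, and what is the reaction energy? How far do these numbers differ from one level to the next? The saddle point and the minima on both sides were optimised at B3LYP-D3(BJ)/def2-SVP, and every other level named here is a single point on those geometries. Here the level is B3LYP-D3(BJ)/def2-SVP in the gas phase, energies are told in electronic energy and a barrier is measured from the separated molecules, save where something else is named. The step has a 17.8 kcal/mol barrier in electronic energy above the separated molecules at B3LYP-D3(BJ)/def2-SVP in the gas phase. For its two sides the calculation gives a reaction energy of 3.1 kcal/mol in electronic energy between the separate, relaxed molecules of the two sides at B3LYP-D3(BJ)/def2-SVP in the gas phase.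

What happens when the dispersion term is taken out? The step then has a 23.3 kcal/mol barrier in electronic energy above the separated molecules at B3LYP/def2-SVP//B3LYP-D3(BJ)/def2-SVP in the gas phase, alongside a reaction energy of 10.3 kcal/mol in electronic energy between the separate, relaxed molecules of the two sides at B3LYP/def2-SVP//B3LYP-D3(BJ)/def2-SVP in the gas phase. At B3LYP-D3(BJ)/def2-SVP, in electronic energy, the D3(BJ) dispersion term lowers the barrier, counted from the separated molecules, by 5.5 kcal/mol.

A change of basis set comes next, with the dispersion term kept. The first single point of this kind brings a 16.8 kcal/mol barrier in electronic energy above the separated molecules at B3LYP-D3(BJ)/6-31G(d)//B3LYP-D3(BJ)/def2-SVP in the gas phase, alongside a reaction energy of 1.3 kcal/mol in electronic energy between the separate, relaxed molecules of the two sides at B3LYP-D3(BJ)/6-31G(d)//B3LYP-D3(BJ)/def2-SVP in the gas phase. Going from B3LYP-D3(BJ)/def2-SVP to B3LYP-D3(BJ)/6-31G(d)//B3LYP-D3(BJ)/def2-SVP, in electronic energy in the gas phase, moves the barrier, counted from the separated molecules, by 1.0 kcal/mol: the two values count as about the same. The second brings a 21.2 kcal/mol barrier in electronic energy above the separated molecules at B3LYP-D3(BJ)/def2-TZVP//B3LYP-D3(BJ)/def2-SVP in the gas phase, alongside a reaction energy of 7.6 kcal/mol in electronic energy between the separate, relaxed molecules of the two sides at B3LYP-D3(BJ)/def2-TZVP//B3LYP-D3(BJ)/def2-SVP in the gas phase. Going from B3LYP-D3(BJ)/def2-SVP to B3LYP-D3(BJ)/def2-TZVP//B3LYP-D3(BJ)/def2-SVP, in electronic energy in the gas phase, raises the barrier, counted from the separated molecules, by 3.4 kcal/mol.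

Two further functionals remain, each with the basis set of that second single point. The first of them brings a 22.3 kcal/mol barrier in electronic energy above the separated molecules at M06-2X/def2-TZVP//B3LYP-D3(BJ)/def2-SVP in the gas phase, alongside a reaction energy of 6.6 kcal/mol in electronic energy between the separate, relaxed molecules of the two sides at M06-2X/def2-TZVP//B3LYP-D3(BJ)/def2-SVP in the gas phase. Going from B3LYP-D3(BJ)/def2-SVP to M06-2X/def2-TZVP//B3LYP-D3(BJ)/def2-SVP, in electronic energy in the gas phase, raises the barrier, counted from the separated molecules, by 4.5 kcal/mol. The other brings a 21.8 kcal/mol barrier in electronic energy above the separated molecules at ωB97M-V/def2-TZVP//B3LYP-D3(BJ)/def2-SVP in the gas phase, alongside a reaction energy of 1.8 kcal/mol in electronic energy between the separate, relaxed molecules of the two sides at ωB97M-V/def2-TZVP//B3LYP-D3(BJ)/def2-SVP in the gas phase. Going from B3LYP-D3(BJ)/def2-SVP to ωB97M-V/def2-TZVP//B3LYP-D3(BJ)/def2-SVP, in electronic energy in the gas phase, raises the barrier, counted from the separated molecules, by 4.0 kcal/mol.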